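`C[C@@]1(CO)C[C@H:4]2[CH:2]=[N:3][C@@H:1]1[N:6]=[N:5]2>>C[C@@]1(CO)C[CH:4]=[CH:2][N:3]=[CH:1]1.[N:5]#[N:6]`

`CC1(C)C[C@@H:4]2[CH:2]=[N:3][C@H:1]1[N:6]=[N:5]2>>CC1(C)C[CH:4]=[CH:2][N:3]=[CH:1]1.[N:5]#[N:6]`

Read from left to right, both reactions drawn here are of one class: each is a retro-Diels-Alder loss of dinitrogen from the bridged adduct of an azine and an alkene or allene.

The core is shared by the hydroxymethyl member and the methyl member: a bridged ring system with C1 and C4 as bridgeheads, each bearing one hydrogen. Three two-atom bridges join them. One is C2 and N3, linked by a double bond, with C2 on C4 and N3 on C1. One is N5 and N6, also linked by a double bond, with N5 on C4 and N6 on C1. The third is a methylene on C4 and a quaternary carbon on C1.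

Two bonds break in each reaction: C4-N5 and N6-C1. No bond forms between atoms that were apart. C4-C2 rises to a double bond, C1-N3 rises to a double bond, N3-C2 drops to a single bond, and N5-N6 becomes a triple bond.

The changed group sits on the quaternary carbon, which carries one methyl in each molecule. Its other substituent is a hydroxymethyl group in the hydroxymethyl member and a second methyl group in the methyl member. That carbon is next to C1, a reacting atom, and is itself in none of the bonds that change.

Each reaction gives dinitrogen from N5 and N6, plus a six-membered ring with N3 as its one nitrogen. The methylene and the quaternary carbon stay in that ring, with both substituents in place.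

Gaps of 1.0 kcal/mol or less are left uncalled; the two barriers have the same kind of zero: the reactant at its lowest located minimum; the geometries come from the gas phase for both media; every barrier below is an electronic energy at B3LYP-D3(BJ)/def2-SVP.

In the gas phase the calculation gives 11.0 kcal/mol for the hydroxymethyl member and 7.5 kcal/mol for the methyl member: the methyl member has the lower barrier, by 3.5 kcal/mol.

The hydroxymethyl member's barrier stands at 10.9 kcal/mol and the methyl member's at 9.4 kcal/mol in a conductor-like polarizable continuum model of acetonitrile; between the two lies a gap of 1.5 kcal/mol, the methyl member being the lower.

Going from the gas phase to the conductor-like model of acetonitrile, the barrier of the hydroxymethyl member moves by -0.1 kcal/mol, that of the methyl member by +1.9 kcal/mol: the gap (the methyl member's barrier less the hydroxymethyl member's) goes from -3.5 kcal/mol to -1.5 kcal/mol and so moves by 2.0 kcal/mol.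

Taking the counted pairs of the class together, 416 pairs of 385 reactions, the median size of a barrier's move is 1.7 kcal/mol, that of a gap's move 0.1 kcal/mol; 0.3 kcal/mol or less is the move of eight gaps in ten; taken over the 71 pairs whose gap is called in the gas phase: the same order in the conductor-like model of acetonitrile in 44, the other order in none, too close to call in 27; this pair is one of those counted.

With a further pair of the class in view, the gap in the gas phase carries over to the conductor-like model of acetonitrile as it is, within 0.3 kcal/mol in eight cases of ten; a barrier by itself moves by 1.7 kcal/mol in the median, at least twice as far as a gap (0.1 kcal/mol); these numbers are on the change of medium alone, not on how true the continuum model is.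

This pair's own move of the gap, 2.0 kcal/mol, lies beyond the 0.3 kcal/mol that covers eight cases of ten; and the order stands: the lower barrier is the methyl member's in the gas phase and in the conductor-like model of acetonitrile.

How often such an estimate holds was counted on some computed cases of the class; for further cases it may hold less often.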